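The bonds at stake stand in the drawing `C[Si](C)(C)O[C@@H:1]1[CH:8]=[CH:5][S:4]1>>C[Si](C)(C)O/[CH:1]=[CH:8]/[CH:5]=[S:4]`: S4-C1 breaks, C8-C1 rises to a double bond, S4-C5 rises to a double bond, and C5-C8 drops to a single bond. No bond forms between atoms that start apart.

The step drawn here, read from left to right, is a four-electron ring opening of a 2H-thiete.

The reactant is a ring of four atoms, one of them sulfur. The trimethylsilyloxy group stands on C1, one end of the bond that breaks, and C1 also carries one hydrogen. The carbons C5 and C8 each carry one hydrogen and nothing else. The product is an open chain with that oxygen at one end and the sulfur at the other.

Three things are open. How far must S4-C1 stretch to reach the saddle point? What do the other bonds look like by then? How high is the climb?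

The optimised structures have S4-C1 at 1.96 Å at the reactant end of the path and S4-C1 at 2.49 Å at the transition state.

The charges are IAO charges and the bond orders are of Wiberg's kind, in the IAO basis, at B3LYP-D3(BJ)/def2-SVP. How much of the breaking bond is gone at that stretch, and what of its neighbours? S4-C1 has made 52% of its change in bond order at the transition state, with an S4-C1 bond order of 0.48. The neighbouring bonds carry an S4-C5 bond order of 1.32, a C8-C1 bond order of 1.16 and a C5-C8 bond order of 1.64.

Where does this point lie between reactant and product? The saddle point is central, and along the path the bonds change in one stage.

Which end of the breaking bond takes up electrons as it stretches? The path has S4 with a charge of 0.03 e at the reactant end of the path and S4 with a charge of -0.17 e at the transition state. For the carbon end, the computed values are C1 with a charge of 0.08 e at the reactant end of the path and C1 with a charge of 0.18 e at the transition state.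

Now the height of the climb. Unless something else is named, an energy here is an electronic energy at ωB97M-V/def2-TZVP on geometries from B3LYP-D3(BJ)/def2-SVP in the gas phase and a barrier is counted from the minimum at the reactant end of the path. How much does that height depend on the method? Keeping the structures of the saddle point and of the minima on both sides as B3LYP-D3(BJ)/def2-SVP gave them, the barrier in electronic energy above the minimum at the reactant end of the path in the gas phase is 7.0 kcal/mol at B3LYP-D3(BJ)/def2-SVP, 11.7 kcal/mol at M06-2X/6-311+G(d,p), 11.8 kcal/mol at M06-2X/6-31G(d), 12.6 kcal/mol at M06-2X/def2-TZVP and 12.6 kcal/mol at ωB97M-V/def2-TZVP.

And the medium? The barrier, counted from the reactant at its lowest located minimum, falls by 1.9 kcal/mol on the way from the gas phase into a conductor-like polarizable continuum model of acetonitrile, at B3LYP-D3(BJ)/def2-SVP, in electronic energy. The barrier, counted from the reactant at its lowest located minimum, moves by 0.9 kcal/mol on the way from the gas phase into a conductor-like polarizable continuum model of toluene, at B3LYP-D3(BJ)/def2-SVP, in electronic energy: the two values count as about the same.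

Where does the step end? The open chain comes out with a -7.7 kcal/mol reaction energy at ωB97M-V/def2-TZVP//B3LYP-D3(BJ)/def2-SVP in the gas phase, in electronic energy, between the minima at the two ends of the path.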